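The forecaster could see the two structures, the bonds that change and what was asked, and it could see no number of the calculation. The step as drawn is `C[C:9]#[N+:8][S-:6].CC(=O)O[C:7]1=[CH:5]CCC1>>CC(=O)O[C@@:7]12CCC[C@@H:5]1[S:6][N:8]=[C:9]2C`. As drawn, from left to right, this step is a 1,3-dipolar cycloaddition of a nitrile sulfide to an alkene. Partner A is `C[C:9]#[N+:8][S-:6]`, which bears S6, N8 and C9, and partner B is `CC(=O)O[C:7]1=[CH:5]CCC1`, which bears C5 and C7.

What do the drawings themselves say? In partner A the atoms S6, N8 and C9 form a chain, and C9 carries a methyl group. N8 bears the formal positive charge and S6 the formal negative one. Partner B is a five-membered carbon ring with an acetoxy group on C7, and C5 bears one hydrogen. Two bonds form, C9-C7 and S6-C5. C7-C5 drops to a single bond, and C9-N8 is drawn triple on the left and double on the right. The product as drawn has two fused five-membered rings, and one of them holds sulfur and nitrogen.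

How hard should the climb be? The forecaster reasoned that a nitrile sulfide is a high-energy dipole. It reasoned that the addition should be strongly exothermic and that this should keep the barrier down. The forecaster thought the acetoxy group should push electron density into the alkene and help. It judged that pairing the nucleophilic carbon C5 with the nucleophilic sulfur end should cost something.

How should the forming bonds look at the transition state? The forecaster reasoned that sulfur forms long bonds. It expected S6-C5 to sit far out at the transition state. It expected C9-C7 to be the shorter of the two.

Where on the path should the transition state stand? The forecaster pictured both forming bonds stretched beyond their product values. It pictured the dipole only partly bent. It concluded that the transition state would be central.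

Now the calculation takes these questions up, and the path comes first. How many stages does it have? The path has a single stage.

How high is the climb, and what does the step give back? Energies are given in enthalpy at ωB97M-V/def2-TZVP//B3LYP-D3(BJ)/def2-SVP in the gas phase, unless something else is named, and a barrier is counted from the separated molecules. The calculation sets the overall step at a reaction energy of -50.0 kcal/mol in enthalpy between the separate, relaxed molecules of the two sides at ωB97M-V/def2-TZVP//B3LYP-D3(BJ)/def2-SVP in the gas phase. On the way there the molecules cross a barrier in enthalpy above the separated molecules at ωB97M-V/def2-TZVP//B3LYP-D3(BJ)/def2-SVP in the gas phase that comes to 12.3 kcal/mol. The blind forecast of 13.0 kcal/mol for the barrier in enthalpy above the separated molecules at ωB97M-V/def2-TZVP//B3LYP-D3(BJ)/def2-SVP in the gas phase lies 0.7 kcal/mol over the calculated value and counts as a hit.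

How long are the forming bonds at the saddle point? At the carbon end the optimised structure has C9-C7 measuring 2.30 Å at the transition state. The forecast of 2.25 Å for C9-C7 is 0.05 Å shorter than the calculated value and counts as a hit. At the sulfur end it has S6-C5 measuring 2.64 Å. The forecast of 2.45 Å for S6-C5 is 0.19 Å shorter than the calculated value. For comparison, the path ends with C9-C7 measuring 1.54 Å at the product end of the path and S6-C5 measuring 1.85 Å.

Which bond carries the motion across the saddle point? The transition state has a single imaginary frequency of 397i cm-1. Of the stretching of the two forming bonds in the imaginary mode, C9-C7 makes up 77%, and of the stretching of the two forming bonds in the imaginary mode, S6-C5 makes up 23%.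

Which pair of frontier orbitals lies closer? The gap from the HOMO of partner A to the LUMO of partner B at B3LYP-D3(BJ)/def2-SVP, 5.5 eV, is smaller than the gap from the HOMO of partner B to the LUMO of partner A at B3LYP-D3(BJ)/def2-SVP, 6.3 eV.

By bond order is meant the Wiberg bond order in the IAO basis, by charge the IAO charge, at B3LYP-D3(BJ)/def2-SVP. How far have the bonds come at the saddle point? The new bonds show C9-C7 with a bond order of 0.28 at the transition state and S6-C5 with a bond order of 0.30. Of the two reacting multiple bonds drawn on the left, the calculation reports C9-N8 with a bond order of 2.17 and C7-C5 with a bond order of 1.52. C9-C7 stands at 29% of its change in bond order, and S6-C5 stands at 31% of its change in bond order. On average the two forming bonds stand at 30% of their change in bond order. At the transition state, S6-C5 and C9-C7 are about equally far along.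

Where on the path, then, does the transition state stand? The blind forecast that the transition state would be central does not hold: the transition state is early.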